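The question asks which bonds change in the step `C1CC1[N+:9](=[CH2:3])[O-:8].CO[C:7]#[CH:6]>>CO[C:7]1=[CH:6][O:8][N:9](C2CC2)[CH2:3]1` and how far its barrier depends on the method of calculation. As drawn, from left to right, this step is a 1,3-dipolar cycloaddition of a nitrone to an alkyne. On the nitrone `[CH2:3]=[N+:9]([O-:8])C1CC1`, nitrogen N9 carries a cyclopropyl group, a three-membered carbon ring joined through one of its carbons, and a formal positive charge. Two reacting atoms stand on N9: O8, which has a formal negative charge and no other partner, and C3, a methylene end with two hydrogens, doubly bonded to N9. In the alkyne `[CH:6]#[C:7]OC`, a triple bond joins C7 and C6. C7 bears a methoxy group through its oxygen; C6 is the terminal carbon and bears one hydrogen. The two ends of the alkyne differ, as do the two ends of the nitrone, and the drawn product pairs them in one way: the methylene end C3 joins the methoxy-bearing C7, and the oxygen O8 joins the hydrogen-bearing C6. The new bond C3-C7 forms, and the new bond O8-C6 forms. C3-N9 drops to a single bond, and C7-C6 drops to a double bond. N9-O8 is drawn as a single bond on both sides of the arrow. At the saddle point the reacting atoms C3, C7, C6, O8 and N9 form a ring of five atoms. The product `CO[C:7]1=[CH:6][O:8][N:9](C2CC2)[CH2:3]1` has no formal charges, and its new five-membered ring holds oxygen and nitrogen side by side, with C3 as a ring methylene and a double bond between C7 and C6. Gas phase, electronic energies, barriers from the separated molecules; the geometries come from B3LYP-D3(BJ)/def2-SVP. 9.3 kcal/mol at B3LYP-D3(BJ)/def2-SVP, 14.2 kcal/mol at ωB97M-V/def2-TZVP: this step's barrier moves by +4.9 kcal/mol between the two. The 194 steps of its class computed alike show +4.8 kcal/mol in the median for that change, eight of ten between +3.5 kcal/mol and +5.6 kcal/mol: this step lies inside that span. For a next step of this class computed alike: add the class's median to the barrier at B3LYP-D3(BJ)/def2-SVP and allow for 1.3 kcal/mol: so near the sum came to the barrier at ωB97M-V/def2-TZVP in eight of ten or more of these steps. For this step the sum is 14.1 kcal/mol and the barrier at ωB97M-V/def2-TZVP 14.2 kcal/mol: 0.1 kcal/mol apart, within the allowance.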